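`C/[N:6]=[N+:5](\C)[N-:2]C(=O)C(F)(F)F.CC[C:7]#[CH:4]>>CC[C:7]1=[CH:4][N:6](C)[N:5](C)[N:2]1C(=O)C(F)(F)F`

`CC(=O)[N-:2]/[N+:5](C)=[N:6]/C.CC[C:7]#[CH:4]>>CC[C:7]1=[CH:4][N:6](C)[N:5](C)[N:2]1C(C)=O`

Taken from left to right as drawn, each of the two reactions is a 1,3-dipolar cycloaddition of an azimine to an alkyne.

One group is swapped between the two: the trifluoroacetyl member has a trifluoroacetyl group on N2, the acetyl member an acetyl group there. Nothing else differs in the drawings.

Left-hand side of each: two molecules. One is the open chain N6, N5, N2. N6 carries a methyl group and is double-bonded to N5; N5 carries a methyl group and a formal positive charge; N2 carries the formal negative charge and the acyl group. The other is a terminal alkyne, with a hydrogen on C4 and an ethyl group on C7, the two carbons joined by a triple bond.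

Right-hand side of each: one molecule, a five-membered ring of N2, N5, N6, C4 and C7, three nitrogens and two carbons, with no formal charges.

The right-hand side has two bonds that the left-hand side lacks: N6-C4 and N2-C7. No bond between the labelled atoms is gone outright. N6-N5 is double on the left and single on the right; C4-C7 is triple on the left and double on the right.

Where the swapped group sits, on both sides: bonded through its carbonyl carbon directly to N2, the nitrogen end of the new N2-C7 bond. The carbon bearing the three fluorines or the three hydrogens is one atom further off, on that carbonyl carbon.

The level B3LYP-D3(BJ)/def2-SVP and electronic energy are common to the four reaction energies; the four numbers rest on the structures optimised in the gas phase; either member's reaction energy is a difference between the separate, relaxed molecules of the two sides: right-hand side less left-hand side; two reaction energies within 1.0 kcal/mol of each other are too close to call; otherwise the more negative one is named as the lower.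

The reaction energies in the gas phase are -65.9 kcal/mol (the trifluoroacetyl member) and -66.8 kcal/mol (the acetyl member); neither is named as the lower, since 0.9 kcal/mol is too close to call.

In a conductor-like polarizable continuum model of toluene the reaction energy of the trifluoroacetyl member is -60.6 kcal/mol and that of the acetyl member -62.5 kcal/mol: a difference of 1.9 kcal/mol, and the acetyl member lies lower.

On paper, the acetyl member's reaction forwards and the trifluoroacetyl member's backwards add up to an exchange, whose energy is the acetyl member's reaction energy less the trifluoroacetyl member's.

From the gas phase to the conductor-like model of toluene, +5.3 kcal/mol is the shift of the trifluoroacetyl member's reaction energy and +4.3 kcal/mol that of the acetyl member's; with its sign, the difference is -0.9 kcal/mol before and -1.9 kcal/mol after the change, 1.0 kcal/mol apart.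

In this class, where 570 pairs of 377 reactions are counted, this change of medium shifts a reaction energy by 3.7 kcal/mol and the difference within a pair by 0.8 kcal/mol, median sizes; in eight pairs out of ten the difference changes by at most 1.7 kcal/mol; a lower member can be named in the gas phase in 447 pairs: in the conductor-like model of toluene the same member is lower in 423, the other in none, and the call is too close in 24; the pairs counted for the class include this pair.

For a pair of the class that was not counted, the difference in the gas phase is kept as the estimate in the conductor-like model of toluene, with 1.7 kcal/mol either way covering eight cases out of ten; of the 447 ranked pairs the ranking survives in 423; a difference changes by 0.8 kcal/mol in the median, a reaction energy on its own shifts by 3.7 kcal/mol: at least twice as much; the 1.7 kcal/mol reflects how the differences scatter, not how accurate the continuum model is.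

For this pair the rule is off by 1.0 kcal/mol, a miss within the 1.7 kcal/mol that covers eight pairs in ten; in the gas phase no lower member can be named, while in the conductor-like model of toluene the acetyl member lies lower.

How often such an estimate holds was counted on some computed cases of the class; for further cases it may hold less often.

The gas-phase reaction energies are better taken from ωB97M-V/def2-TZVP, which on the same geometries gives -62.7 kcal/mol for the trifluoroacetyl member and -64.8 kcal/mol for the acetyl member. By those values the acetyl member has the lower reaction energy.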